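In `C[SiH:6](C)[O:9]/[CH:7]=[CH:3]\[CH:2]=[N:4]\c1ccccc1>>C[SiH:6](C)[N:4](c1ccccc1)/[CH:2]=[CH:3]\[CH:7]=[O:9]`, the bond to be made is N4-Si6 and the bond to be broken is O9-Si6. Silicon changes its partner, from oxygen to nitrogen, and the two methyl groups and the hydrogen stay on Si6. The two partners stand at the ends of one chain of five atoms, O9, C7, C3, C2 and N4, so the silicon group travels from one end of the chain to the other. Reactant and product are isomers. In the reactant, O9 carries silicon and is joined to C7 by a single bond, C3-C7 is a double bond, C2-C3 is a single bond, and N4-C2 is a double bond whose nitrogen also bears the phenyl group. The chain is thus a silyl enol ether at one end and an imine at the other. The C3-C7 double bond is drawn cis, with O9 and C2 on one side of it. In the product, N4 has three single bonds, to Si6, to the phenyl ring and to C2, while C2-C3 is a double bond, C3-C7 is a single bond and C7-O9 is a double bond. C7 keeps its one hydrogen and is an aldehyde carbon in the product. A nitrogen with a double bond to carbon and single bonds to phenyl and silicon bears a formal positive charge, and an oxygen with one single bond bears a formal negative charge. The drawn product bears neither, so the two double bonds of the chain change places in the same step. The C2-C3 double bond of the product is drawn cis too, with N4 and C7 on one side of it. Si6 has four bonds on both sides of the arrow. What remains is the height of the barrier for this transfer.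

Each number in a solvent rests on single points at the gas-phase geometries, in electronic energy at B3LYP-D3(BJ)/def2-SVP, and is set against the gas phase; the barrier is counted from the minimum at the reactant end of the path; up to 0.5 kcal/mol counts as about the same. The calculation gives the step a barrier of 7.0 kcal/mol in the gas phase. In acetonitrile the conductor-like model lowers the barrier by 0.8 kcal/mol and SMD lowers it by 0.8 kcal/mol. In toluene the conductor-like model lowers the barrier by 0.4 kcal/mol and SMD lowers it by 0.3 kcal/mol: both count as about the same as in the gas phase. Between the two solvents in the conductor-like model the barrier differs by 0.4 kcal/mol, which counts as about the same. By charge is meant the IAO charge. The labelled atoms as drawn are the silicon Si6, the oxygen O9, the nitrogen N4 and the carbons C2, C3 and C7; at them N4-Si6 forms, O9-Si6 breaks, C2-C3 and C7-O9 each rise to a double bond, and N4-C2 and C3-C7 each drop to a single bond. The labelled atoms bear about as much charge, whatever its sign, at the transition state as at the reactant end of the path. In every 100 steps computed alike whose labelled atoms bear about as much charge, signs aside, at the transition state, acetonitrile in the conductor-like model lowers the barrier in 48, raises it in 17 and leaves it about the same in 35: this step belongs to the 48 with the lower barrier; in SMD acetonitrile lowers this step's barrier.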